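Let us start with what the forecaster has in front of it and what it lacks. It sees the two drawn molecules, the bonds that change, and the question. It sees no energy, no length, no orbital. We put the same things on the board: `CC(C)(C)[N+:9](=[CH2:5])[O-:2].N#C[C:7](C#N)=[CH2:8]>>CC(C)(C)[N:9]1[CH2:5][CH2:8][C:7](C#N)(C#N)[O:2]1`. To give the two molecules their names, partner A is `[CH2:5]=[N+:9]([O-:2])C(C)(C)C`, which bears O2, C5 and N9, and partner B is `[CH2:8]=[C:7](C#N)C#N`, which bears C7 and C8. Reading the drawing, C5 is a methylene carbon doubly bonded to N9, N9 carries the tert-butyl group and a formal positive charge, and O2 carries the formal negative charge. On the other molecule, C8 is a methylene end and C7 bears both cyano groups. In the product C5-C8 is a new bond, O2-C7 is a new bond, and C5-N9 and C7-C8 each drop to a single bond, so a ring of five atoms closes as drawn.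

Now the reasoning from the structures alone. The forecaster reasoned that the two cyano groups would pull electron density out of the alkene, so that C8 would be the electrophilic end. It thought that C7 could carry a growing negative charge between its two cyano groups. The forecaster mistook C5 for the other molecule's nucleophilic end, which in a nitrone like this one is the oxygen, and it wrongly judged O2 to be the weaker nucleophile. From this it expected C5 and C8 to be close at the saddle point, and it expected O2 and C7 to be still apart there. The forecaster also argued that the filled orbital of one molecule and the empty orbital of the other should lie near each other in energy. A pair of that kind should meet a low barrier, and the saddle point should come early on the path.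

We turn to the optimised saddle point, and we take the carbon-carbon contact to begin with. The reacting atoms form a ring of five atoms there, and the geometry shows a C5-C8 distance of 2.03 Å at the transition state. The forecast of 2.05 Å for C5-C8 came out 0.02 Å too long, which counts as a hit. For scale, the same pair ends at a C5-C8 distance of 1.54 Å at the product end of the path.

The oxygen end is next on the board. Here the structure has an O2-C7 distance of 2.44 Å at the transition state. On that contact, the forecast of 2.75 Å for O2-C7 came out 0.31 Å too long.

Lengths are one way of asking how far the bonds have come; bond orders are another. A word on definitions: the charges are IAO charges and the bond orders are of Wiberg's kind, in the IAO basis, at B3LYP-D3(BJ)/def2-SVP. On that footing, C5-C8 has made 46% of its change in bond order at the transition state, and O2-C7 has made 16% of its change in bond order. Averaging is done for us: the two forming bonds have made 31% of their change in bond order on average. As to where the saddle point lies on the path, the blind forecast that the transition state would be early holds: the transition state is early.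

The orbitals come in here as well. In the calculation, the gap from the HOMO of partner A to the LUMO of partner B at B3LYP-D3(BJ)/def2-SVP, 3.0 eV, is smaller than the gap from the HOMO of partner B to the LUMO of partner A at B3LYP-D3(BJ)/def2-SVP, 8.1 eV. Electrons move accordingly, and partner A has given up 0.22 e of charge at the transition state.

What remains is the height of the saddle point, and for that we need a convention: unless something else is named, an energy here is an electronic energy at ωB97M-V/def2-TZVP on geometries from B3LYP-D3(BJ)/def2-SVP in the gas phase, and a barrier is counted from the separated molecules. At the level of the geometry itself we can take the barrier apart, and the 11.6 kcal/mol of electronic energy to distort partner A, the 8.3 kcal/mol of electronic energy to distort partner B and the electronic interaction energy of -23.6 kcal/mol between them add up to the barrier of -3.7 kcal/mol in electronic energy above the separated molecules at B3LYP-D3(BJ)/def2-SVP in the gas phase. The reference method then yields a barrier of 3.6 kcal/mol in electronic energy above the separated molecules at ωB97M-V/def2-TZVP//B3LYP-D3(BJ)/def2-SVP in the gas phase. Against that number, the blind forecast of 7.0 kcal/mol for the barrier in electronic energy above the separated molecules at ωB97M-V/def2-TZVP//B3LYP-D3(BJ)/def2-SVP in the gas phase came out 3.4 kcal/mol too high.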